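The bonds to be made and broken are named by the labels of `N#C[C:6]1=[C:1](c2cccc(F)c2)[C@@H:7]2O[C@H:9]1[CH:3]=[CH:5]2>>N#C[C:6]#[C:1]c1cccc(F)c1.o1[cH:7][cH:5][cH:3][cH:9]1`: C7-C1 and C9-C6 have to break, and C7-C5, C3-C9, C6-C1 and C5-C3 change their bond order. The step drawn here, read from left to right, is a retro-Diels-Alder loss of an alkyne from a 7-oxanorbornadiene to a furan. The reactant `N#C[C:6]1=[C:1](c2cccc(F)c2)[C@H:7]2[CH:5]=[CH:3][C@@H:9]1O2` is a bicycle with two bridgehead carbons, C7 and C9, each bearing one hydrogen. Three bridges join them: the oxygen atom, the two-carbon bridge C5-C3, drawn as a double bond, and the two-carbon bridge C6-C1, also drawn as a double bond. C5 and C3 each bear one hydrogen. C6 carries the cyano group, and C1 carries a phenyl ring with a fluorine atom at a meta position. The carbon atoms C1, C6, C9, C3, C5 and C7 make up a six-membered ring, and the oxygen atom spans it between C7 and C9, closing two five-membered rings, one through C1 and C6 and one through C5 and C3. Each bridgehead is bonded to one atom of the substituted bridge, and these are the two bonds that break: C7-C1 and C9-C6. The two carbon-oxygen bonds at C7 and C9 stay in place. No bond forms between atoms that are unbonded in the reactant; every new bond in the products is a change of order. The step gives two molecules. In `N#C[C:6]#[C:1]c1cccc(F)c1`, C6-C1 rises to a triple bond, which bears the cyano group on C6 and the fluorophenyl group on C1. In `[cH:3]1[cH:5][cH:7]o[cH:9]1`, C7-C5 and C3-C9 rise to double bonds, C5-C3 drops to a single bond, and each of the four ring carbons bears one hydrogen beside the ring oxygen. B3LYP-D3(BJ)/def2-SVP for energies, geometries and harmonic frequencies alike, an ideal gas at 298.15 K and 1 atm; in this class one molecule passes through the saddle point, and barriers count from the reactant at its lowest located minimum. From electronic to Gibbs free energy a barrier adds three changes: zero-point energy, thermal enthalpy, and entropy times minus the temperature. 32.9 kcal/mol in electronic energy, 29.6 kcal/mol in free energy: a correction of -3.3 kcal/mol. By itself the entropy term is -1.5 kcal/mol: on one molecule's way to the saddle point, translation and nearly all rotation stay as they were. In the 196 reactions counted for this class the median correction is -3.8 kcal/mol, four in five from -4.4 kcal/mol to -3.0 kcal/mol; here it lies inside that range. A margin of 0.8 kcal/mol around the electronic barrier less 3.8 kcal/mol took in at least four in five of these reactions: keep it for a further reaction. For this reaction the median correction gives 29.1 kcal/mol, the computed barrier 29.6 kcal/mol: a gap of 0.5 kcal/mol, inside the margin.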